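`Cl[C:8]([CH:9]=[CH2:3])=[CH2:2].O=C1OC(=O)[CH:1]=[CH:5]1`

Let us draw the ring in which the bonds change. Going round, it runs C1, C2, C8, C9, C3, C5 and back to C1, so at the saddle point the reacting atoms form a ring of six atoms, and the approach we are looking at is the endo one. The diene `[CH2:3]=[CH:9][C:8](=[CH2:2])Cl` brings C2, C8, C9 and C3, with the chlorine on C8. The anhydride `O=C1[CH:5]=[CH:1]C(=O)O1` brings C1 and C5, each next to a carbonyl group of its five-membered ring.

Now we read the changes off the drawing. C3-C5 forms and C2-C1 forms, and these are the two new bonds. C9-C8 rises to a double bond. C3-C9 drops to a single bond, C8-C2 drops to a single bond, and C5-C1 drops to a single bond. What we get is `O=C1OC(=O)[C@@H]2CC(Cl)=CC[C@H]12`, a chlorocyclohexene fused to the anhydride ring.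

Before we write any energy on the board, we fix the convention: unless something else is named, an energy here is an electronic energy at B3LYP-D3(BJ)/def2-SVP in the gas phase, and a barrier is counted from the separated molecules. The saddle point and the minima on both sides were optimised at that level, and every other level we write below is a single point on those structures.

How high is the climb from the two separate molecules to this saddle point? At the geometry's own level the calculation gives a 7.1 kcal/mol barrier in electronic energy above the separated molecules at B3LYP-D3(BJ)/def2-SVP in the gas phase. And what comes back on the product side? We find a -47.2 kcal/mol reaction energy in electronic energy between the separate, relaxed molecules of the two sides at B3LYP-D3(BJ)/def2-SVP in the gas phase.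

What does the number become when we change the level's name, one part at a time? We keep the basis set and write the second level beside it, which yields a 5.4 kcal/mol barrier in electronic energy above the separated molecules at PBE0-D3(BJ)/def2-SVP//B3LYP-D3(BJ)/def2-SVP in the gas phase. As for the shift, set against B3LYP-D3(BJ)/def2-SVP, PBE0-D3(BJ)/def2-SVP//B3LYP-D3(BJ)/def2-SVP lowers the barrier, counted from the separated molecules, by 1.6 kcal/mol, both in electronic energy in the gas phase. The same level returns a -57.5 kcal/mol reaction energy in electronic energy between the separate, relaxed molecules of the two sides at PBE0-D3(BJ)/def2-SVP//B3LYP-D3(BJ)/def2-SVP in the gas phase.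

Then we take the third level, whose name differs from the second in the basis set, and we write down an 8.6 kcal/mol barrier in electronic energy above the separated molecules at PBE0-D3(BJ)/def2-TZVP//B3LYP-D3(BJ)/def2-SVP in the gas phase. For the reaction itself this level has a -50.4 kcal/mol reaction energy in electronic energy between the separate, relaxed molecules of the two sides at PBE0-D3(BJ)/def2-TZVP//B3LYP-D3(BJ)/def2-SVP in the gas phase. Against the level of the geometry the comparison is this: set against B3LYP-D3(BJ)/def2-SVP, PBE0-D3(BJ)/def2-TZVP//B3LYP-D3(BJ)/def2-SVP raises the barrier, counted from the separated molecules, by 1.6 kcal/mol, both in electronic energy in the gas phase.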